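`C[Si](C)(C)[N:9]=[N+:2]=[N-:1].O=C[CH:6]=[CH2:3]>>C[Si](C)(C)[N:9]1[N:2]=[N:1][CH2:3][C@@H:6]1C=O`

`C[Si](C)(C)[N:9]=[N+:2]=[N-:1].COC[CH:6]=[CH2:3]>>COC[C@H:6]1[N:9]([Si](C)(C)C)[N:2]=[N:1][CH2:3]1`

The two reactions shown share their class: either one, taken from left to right as drawn, is a 1,3-dipolar cycloaddition of an azide to an alkene.

One group separates the two structures: the formyl member has a formyl group on C6, and the methoxymethyl member has a methoxymethyl group there. On the left-hand side of each reaction stand two molecules. One is trimethylsilyl azide, with the nitrogen chain N9, N2, N1 and with silicon on N9; N2 bears a positive and N1 a negative formal charge. The other is an alkene with the double bond C6-C3, in which C3 is a terminal methylene carbon: propenal in the formyl member, allyl methyl ether in the methoxymethyl member. On the right-hand side of each stands one molecule, with a five-membered ring of N9, N2, N1, C3 and C6 and with neither formal charge. In both members the new bonds are N9-C6 and N1-C3. C6-C3 drops to a single bond, and N9-N2 drops to a single bond. No pair of atoms bonded on the left-hand side is parted on the right-hand side. The changed group stands on C6 on both sides: C6 is an alkene carbon on the left-hand side and a ring carbon bonded to N9 and C3 on the right-hand side. In the formyl member the carbonyl carbon of the group is bonded to C6. In the methoxymethyl member a methylene carbon is bonded to C6, with the ether oxygen one atom along and the methyl carbon beyond it.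

Two reaction energies within 1.0 kcal/mol of each other are too close to call; otherwise the more negative one is named as the lower; a reaction energy is, for both members, the difference between the separate, relaxed molecules of the two sides, left-hand side subtracted from right-hand side; at neither level is a structure relaxed again: reactants and products stand as optimised at B3LYP-D3(BJ)/def2-SVP; the four reaction energies are electronic energies, computed for the gas phase.

At B3LYP/def2-SVP the formyl member shows a reaction energy of -10.9 kcal/mol, the methoxymethyl member one of -17.1 kcal/mol: the methoxymethyl member is lower in reaction energy by 6.2 kcal/mol.

At B3LYP-D3(BJ)/def2-SVP the reaction energy of the formyl member is -18.7 kcal/mol and that of the methoxymethyl member -26.0 kcal/mol; the two differ by 7.3 kcal/mol, with the methoxymethyl member the lower.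

Run the methoxymethyl member's reaction forwards and the formyl member's backwards, on paper: the energy of that exchange is the methoxymethyl member's reaction energy less the formyl member's.

Between B3LYP/def2-SVP and B3LYP-D3(BJ)/def2-SVP the shifts in reaction energy are -7.8 kcal/mol for the formyl member, -8.9 kcal/mol for the methoxymethyl member; with its sign, the difference is -6.2 kcal/mol before and -7.3 kcal/mol after the change, 1.1 kcal/mol apart.

For 490 pairs from 505 reactions of the class, a reaction energy shifts by 7.2 kcal/mol in the median, a difference by 0.7 kcal/mol (sizes only); eight in ten differences change by 1.2 kcal/mol at most; a lower member is named at B3LYP/def2-SVP in 353 pairs; at B3LYP-D3(BJ)/def2-SVP that member stays lower in 310, gives way in none, and the call is too close in 43; that count includes this pair.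

For one more pair from the class, estimate the difference at B3LYP-D3(BJ)/def2-SVP by the one at B3LYP/def2-SVP; eight times out of ten the two lie within 1.2 kcal/mol; of the 353 ranked pairs the ranking survives in 310; single reaction energies are shifted at least twice as much, 7.2 kcal/mol against 0.7 kcal/mol in the median; what is measured is the change of level, not the error of either level.

The rule, applied to this pair, misses by 1.1 kcal/mol, within the 1.2 kcal/mol allowed; at B3LYP/def2-SVP as at B3LYP-D3(BJ)/def2-SVP, the lower reaction energy belongs to the methoxymethyl member.

How often such an estimate holds was counted on some computed cases of the class; for further cases it may hold less often.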